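What happens to this ring closure when the trifluoromethyl group on the cyano carbon gives way to a propyl group?

Let us begin with what stays the same. In both reactions the molecule `C#[N+][CH2-]` meets a cyano group, and both give a five-membered ring with the same ring atoms. Here is the trifluoromethyl member as drawn, with its atoms numbered: `[CH:1]#[N+:7][CH2-:8].FC(F)(F)[C:9]#[N:6]>>FC(F)(F)[C:9]1=[N:6][CH2:8][N:7]=[CH:1]1`. Read the labels off both sides. C1-C9 is a new bond, C8-N6 is a new bond, and both form in the same step. C9-N6 and C1-N7 are each drawn triple on the left and double on the right.

Now the one difference. The group on C9 is trifluoromethyl in one member, and in the other it is propyl, with `CCC[C:9]#[N:6]` as the partner. The group therefore sits directly on a reacting atom, one that gains a bond to C1, and one atom away from N6. What does this exchange do to the barrier? How far have the new bonds come at each transition state, how evenly do they change, and what charge sits on the reacting atoms?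

For the energies, the level is ωB97M-V/def2-TZVP//B3LYP-D3(BJ)/def2-SVP in the gas phase and the energies are given in electronic energy, unless something else is named; a barrier is counted from the separated molecules. In the calculation, going from the trifluoromethyl member to the propyl member raises the barrier in electronic energy above the separated molecules at ωB97M-V/def2-TZVP//B3LYP-D3(BJ)/def2-SVP in the gas phase by 10.1 kcal/mol, from -0.7 kcal/mol to 9.4 kcal/mol. Beside that pair stands a second pair of barriers: the barrier in electronic energy above the separated molecules at B3LYP-D3(BJ)/def2-SVP in the gas phase for the propyl member, 6.8 kcal/mol, is higher than that for the trifluoromethyl member, -3.3 kcal/mol.

Now look at the transition state of each member. The varied group sits on C9, at one end of C1-C9, and C8-N6 is the bond that closes the ring. For the structure of these saddle points, charges are IAO charges and bond orders are Wiberg bond orders in the IAO basis, at B3LYP-D3(BJ)/def2-SVP. As for the place on the path, the transition state is early in both members. How far have the forming bonds come? The computed structures answer it: the mean share of their change in bond order that the two forming bonds have made at the transition state of the propyl member, 25%, is larger than that at the transition state of the trifluoromethyl member, 18%. And how evenly do they change? Here the synchronicity at the transition state of the propyl member, 0.89, is larger than that at the transition state of the trifluoromethyl member, 0.73.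

Where does the step end? The calculation has it that the reaction energy in electronic energy between the separate, relaxed molecules of the two sides at ωB97M-V/def2-TZVP//B3LYP-D3(BJ)/def2-SVP in the gas phase for the trifluoromethyl member, -73.7 kcal/mol, is lower than that for the propyl member, -62.3 kcal/mol.

Back to the saddle points and their charges, beginning at the carbon that carries the group: the charge on C9 at the transition state of the propyl member, 0.11 e, is more positive than that at the transition state of the trifluoromethyl member, 0.04 e. At the opposite end of the new bond, the charge on C1 at the transition state of the propyl member, -0.15 e, is more negative than that at the transition state of the trifluoromethyl member, -0.12 e. That leaves N6, the atom bonded to C9 and the end of the cyano group that meets C8. There, the charge on N6 at the transition state of the propyl member, -0.33 e, is more negative than that at the transition state of the trifluoromethyl member, -0.27 e.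

Does the charge on N6 go along with the barrier in this pair?

In this pair the lower barrier in electronic energy above the separated molecules at ωB97M-V/def2-TZVP//B3LYP-D3(BJ)/def2-SVP in the gas phase goes with the less negative charge on N6 at the transition state.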